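Which bonds change in `[BH3-:5][NH3+:1].C/[N:4]=[CH:6]/CC1CCC1>>[BH2:5][NH2:1].C[NH:4][CH2:6]CC1CCC1`, and what barrier does the calculation give for this step?

H1-N4 and H5-C6 have to be made; H1-N1 and B5-H5 have to be broken. The step drawn here, read from left to right, is a transfer of two hydrogens from an amine borane to an imine. In the amine borane, B5 is bonded to N1. B5 carries a formal negative charge, and it bears H5 and two further hydrogens. N1 carries a formal positive charge, and it bears H1 and two further hydrogens. The imine has a double bond between C6 and N4. N4 bears a methyl group. C6 bears one hydrogen and a methylene group, and that methylene group is attached to a cyclobutane ring of four carbons. C6-N4 drops to a single bond. The imine becomes a secondary amine, in which N4 now bears the former H1 and C6 now bears the former H5 as its second hydrogen. In the other product, the formal charges are gone, and B5 and N1 each bear two hydrogens.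

Electronic energies in the gas phase, barriers from the separated molecules; both levels on geometries from B3LYP-D3(BJ)/def2-SVP. Between B3LYP/def2-SVP and B3LYP-D3(BJ)/def2-SVP this step's barrier moves by -6.7 kcal/mol: from 11.3 kcal/mol to 4.6 kcal/mol. The class's own record, 73 steps computed alike: a median move of -7.4 kcal/mol, eight of ten from -8.2 kcal/mol to -6.1 kcal/mol: this step lies inside that span. What to allow for on a next step of this class computed alike: 1.3 kcal/mol around the barrier at B3LYP/def2-SVP with the class's median added, as in eight of ten or more of these steps. This step's own barriers, 11.3 kcal/mol at B3LYP/def2-SVP and 4.6 kcal/mol at B3LYP-D3(BJ)/def2-SVP, differ by 6.7 kcal/mol; once the median is added the distance is 0.7 kcal/mol (the sum: 3.9 kcal/mol): within the allowance. This step belongs to the 73 steps counted. B3LYP-D3(BJ)/def2-SVP puts this step's barrier too low: on the same geometries ωB97M-V/def2-TZVP gives 11.6 kcal/mol.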